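The question: for the step `CC1(C)[N:8]([CH3:3])[C@@H:5]1C>>CC1(C)[N+:8]([CH2-:3])=[C:5]1C.[H][H]`, what barrier does the calculation give, and where does that barrier stand among the steps of its class? C5 carries one methyl group and the hydrogen H5, and its neighbour N8 carries the methyl group whose carbon is C3 and which holds H3. The reactant is an aziridine, a three-membered ring of N8, C5 and a third carbon that bears two methyl groups. A hydrogen-hydrogen bond forms, two carbon-hydrogen bonds break and a carbon-nitrogen single bond becomes a double bond: this pattern the step shares with the other members of its class, steps that start from one molecule, all from two public data sets, all recomputed alike. For the class it counts which bonds change and which of them share an atom, nothing else in the molecule; no member has more than 7 non-hydrogen atoms. C5 is the one stereocentre drawn in the reactant, and the reactant carries no formal charge. The two hydrogens that leave stand on different carbons, C3 outside the ring and C5 in it, and N8 is bonded to both of these carbons. The step starts from one molecule and gives two, `[CH2-:3][N+:8]1=[C:5](C)C1(C)C` and dihydrogen, `[H][H]`. C3-H3 breaks and C5-H5 breaks in the same step, and H5-H3 forms. At the saddle point the reacting atoms C3, H3, H5, C5 and N8 form a ring of five atoms. New in the ring of the product is the double bond C5-N8: C5 bears no hydrogen any more, N8 bears a positive formal charge, and C3, now a methylene end, bears a negative one. Geometries from B3LYP-D3(BJ)/def2-SVP; on them electronic energies in the gas phase, barriers from the minimum at the reactant end of the path. The barrier of this step: 79.3 kcal/mol at B3LYP-D3(BJ)/def2-SVP; 88.3 kcal/mol at ωB97M-V/def2-TZVP; the move, +9.0 kcal/mol. Of its class 49 steps are computed alike: for them that move has a median of +8.4 kcal/mol, and eight of ten lie between +6.3 kcal/mol and +10.4 kcal/mol: this step lies inside that span. Take the barrier at B3LYP-D3(BJ)/def2-SVP of a next step computed alike and add the median of its class; the barrier at ωB97M-V/def2-TZVP should lie within 2.1 kcal/mol of that: the sum lay that near in eight of ten or more of the steps counted. 9.0 kcal/mol is this step's miss with nothing added, 0.6 kcal/mol its miss with the median added (79.3 kcal/mol gives 87.7 kcal/mol, against 88.3 kcal/mol at ωB97M-V/def2-TZVP); the second is within the allowance. This step belongs to the 49 steps counted.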